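`FC(F)(F)[C:7]#[N+:5][O-:8].CC/[CH:2]=[CH:9]\C>>CC[C@H:2]1[O:8][N:5]=[C:7](C(F)(F)F)[C@H:9]1C`

`FC(F)(F)[C:7]#[N+:5][O-:8].C/[CH:9]=[CH:2]\CO>>C[C@@H:9]1[C:7](C(F)(F)F)=[N:5][O:8][C@@H:2]1CO`

The pair shown is made of two reactions of a single class: from left to right as drawn, a 1,3-dipolar cycloaddition of a nitrile oxide to an alkene each time.

The ethyl member and the hydroxymethyl member both start from the same nitrile oxide, in which C7 carries the trifluoromethyl group and is joined to N5, with O8 on N5; the formal charges stand on N5, positive, and on O8, negative. The second molecule on the left-hand side is in both cases an alkene with its double bond between C2 and C9, and C9 carries a methyl group. The right-hand side is one molecule with a ring of five atoms: C2, O8, N5, C7 and C9. The bonds C7-C9 and O8-C2 are new there. The double bond C9-C2 drops to a single bond, the triple bond C7-N5 stands as a double bond, and the formal charges are gone. The changed group sits on C2, an atom whose bonds change, on both sides of the reaction: an ethyl group in the ethyl member, a hydroxymethyl group in the hydroxymethyl member. On the right-hand side it stands outside the ring. The atom of the group that differs lies two bonds from C2: a methyl carbon in the ethyl member, a hydroxyl oxygen in the hydroxymethyl member.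

Reactants and products keep the structures optimised at B3LYP-D3(BJ)/def2-SVP, where their harmonic frequencies are computed as well; two reaction energies within 1.0 kcal/mol of each other are too close to call; otherwise the more negative one is named as the lower; for both members the reaction energy is taken between the separate, relaxed molecules of the two sides, right-hand side less left-hand side; what is compared throughout is the reaction energy at B3LYP-D3(BJ)/def2-SVP in the gas phase; the conditions behind a free energy are an ideal gas at 1 atm for each molecule, and 298.15 K; two molecules end as one in both reactions: translation and rotation are given up for vibration, a loss of entropy that the free energy counts and the electronic energy does not.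

The ethyl member's reaction energy in electronic energy amounts to -51.4 kcal/mol, the hydroxymethyl member's to -52.6 kcal/mol; the hydroxymethyl member's reaction energy is the lower of the two, by 1.2 kcal/mol.

In free energy, -31.5 kcal/mol is computed as the reaction energy of the ethyl member, -33.0 kcal/mol as that of the hydroxymethyl member: the hydroxymethyl member is lower in reaction energy by 1.5 kcal/mol.

The hydroxymethyl member's reaction energy less the ethyl member's equals the energy of an exchange on paper, in which the hydroxymethyl member's reaction runs forwards and the ethyl member's backwards.

The ethyl member's reaction energy shifts by +19.9 kcal/mol between electronic energy and free energy; the hydroxymethyl member's shifts by +19.6 kcal/mol; the difference reads -1.2 kcal/mol in electronic energy and -1.5 kcal/mol in free energy and so changes by 0.3 kcal/mol.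

The count for this class covers 865 pairs built from 961 reactions: the median sizes are 17.2 kcal/mol for the shift of a reaction energy and 0.5 kcal/mol for the change of a difference; in eight pairs out of ten the change stays at 1.0 kcal/mol or less; of 624 pairs with a lower member in electronic energy, that member is still the lower in free energy in 553, the other one in none, and the call is too close in 71; this pair is part of that count.

For a pair of the class that was not counted, no correction is applied: the difference in electronic energy is taken over in free energy, and eight times out of ten that misses by 1.0 kcal/mol or less; in 553 of the 624 ranked pairs the lower member stays the same; the 0.5 kcal/mol of a difference compares with 17.2 kcal/mol for a reaction energy on its own: at least double; whether the harmonic treatment is right in itself, these counts do not say.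

This pair's own difference changes by 0.3 kcal/mol between the two settings, within the rule's 1.0 kcal/mol; the ranking is the same both times: the hydroxymethyl member lies lower in electronic energy and in free energy.

How often such an estimate holds was counted on some computed cases of the class; for further cases it may hold less often.

With the geometries unchanged, a better level, ωB97M-V/def2-TZVP, gives electronic reaction energies of -58.5 kcal/mol for the ethyl member and -60.5 kcal/mol for the hydroxymethyl member.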